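Which bonds change in this step, and what sits at the atoms involved?

Take the groups on the reacting atoms from the drawing as it stands: `C/C(C(=O)N(C)C)=[C:8]1\[CH2:7][C:2](=O)[O:3]1>>CC(C(=O)N(C)C)=[C:8]=[O:3].O=[C:2]=[CH2:7]`.

As drawn, from left to right, this step is a [2+2] cycloreversion of a 4-alkylidene beta-lactone to two ketenes.

The reactant `C/C(C(=O)N(C)C)=[C:8]1\[CH2:7][C:2](=O)[O:3]1` holds a four-membered ring of C8, C7, C2 and O3. C2 is a carbonyl carbon: it carries an unlabelled, doubly bonded oxygen and a single bond to the ring oxygen O3. C7 is a methylene carbon with two hydrogens. C8 is joined to O3 and C7 and, outside the ring, by a double bond to a carbon bearing a methyl group and a dimethylamide group.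

Two bonds break, C7-C8 and C2-O3, and they stand opposite each other in the ring. C7-C2 rises to a double bond, and O3-C8 rises to a double bond. The product `CC(=[C:8]=[O:3])C(=O)N(C)C` holds C8 and O3, with the methyl and dimethylamide groups on the carbon next to C8. The product `[CH2:7]=[C:2]=O` holds C2 with its carbonyl oxygen and C7 with its two hydrogens.

The zero of every barrier is the reactant at its lowest located minimum; a solvent model enters by single points alone, on the geometries optimised in the gas phase; one level serves throughout, B3LYP-D3(BJ)/def2-SVP, and the energies are electronic. This step's barrier stands at 47.5 kcal/mol in the gas phase and at 41.6 kcal/mol in a conductor-like polarizable continuum model of acetonitrile, a shift of -5.9 kcal/mol with the change of medium. Among the steps counted for the class, 55 in all, the shift of the barrier has -4.7 kcal/mol as its median and -7.1 kcal/mol to -2.9 kcal/mol as the span of eight in ten; this step belongs to those counted and lies within that span. If a further step of this class is in question, to get the barrier in the conductor-like model of acetonitrile, take 4.7 kcal/mol off the one in the gas phase, the margin being 2.4 kcal/mol, the span's greatest distance from the median; the margin speaks of the shift alone and leaves open whether the continuum model is right; more than half of the median shift is margin here (2.4 kcal/mol of 4.7 kcal/mol): the direction carries to a further step, the size much less so. With this step's own numbers the rule reads 47.5 kcal/mol less 4.7 kcal/mol, or 42.8 kcal/mol; the barrier computed in the conductor-like model of acetonitrile is 41.6 kcal/mol, a distance of 1.2 kcal/mol, inside the margin; the barrier in the gas phase, left as it is, lies 5.9 kcal/mol from the value computed in the conductor-like model of acetonitrile.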